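How far off was the blind forecast for this step, item by item?

Let us start with what the forecaster had in front of it. It had the structures, the bonds that change, the level, the medium and the question. It had no number from the calculation. Here is the step as drawn: `C/[N+:7]([CH2-:5])=[CH:4]\C.C[C:9]#[C:3]c1ccco1>>C[N:7]1[CH2:5][C:3](c2ccco2)=[C:9](C)[C@@H:4]1C`. The step drawn here, read from left to right, is a 1,3-dipolar cycloaddition of an azomethine ylide to an alkyne. Partner A is `[CH2-:5]/[N+:7](C)=[CH:4]/C`, which bears C4, C5 and N7, and partner B is `C[C:9]#[C:3]c1ccco1`, which bears C3 and C9.

Read the drawing atom by atom. N7 carries a methyl group and stands between C5, a methylene end, and C4, which carries a methyl group of its own. In partner B, C3 carries the furan ring, C9 carries a methyl group, and a triple bond joins the two. Two bonds form, C4-C9 and C5-C3. A five-membered ring closes through N7, and C4-N7 drops to a single bond. C3 and C9 stay joined by a double bond in the drawn product.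

What would one expect from these structures alone? The forecaster reasoned that a dipole with no electron-withdrawing groups should be very electron-rich with a high-lying filled frontier orbital. The forecaster judged that the furyl group would activate the alkyne only modestly. The forecaster concluded that the barrier should be low. Forming C4-C9 first would place developing negative character on C3, where the furyl ring could stabilize it. Forming C5-C3 first would put that character on C9 with no such help. The forecaster inferred that C4-C9 should be the shorter bond at the transition state and that C5-C3 should trail it. The forecaster expected an early transition state with both forming bonds still long because the dipole should be so reactive and the reaction strongly exothermic.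

Now to the calculation, beginning with the geometry. It locates a saddle point with a single imaginary frequency of 192i cm-1, and there the reacting atoms form a ring of five atoms. The optimised structure has a C4-C9 distance of 2.56 Å at the transition state. The forecast of 2.30 Å for C4-C9 proved 0.26 Å too short. At the methylene end, the same structure shows a C5-C3 distance of 2.62 Å. The forecast of 2.45 Å for C5-C3 proved 0.17 Å too short. The two new bonds finish with a C4-C9 distance of 1.53 Å at the product end of the path and a C5-C3 distance of 1.52 Å.

The next question concerns the bonding at the saddle point. By bond order is meant the Wiberg bond order in the IAO basis, by charge the IAO charge, at B3LYP-D3(BJ)/def2-SVP. The new bonds stand at a bond order of 0.17 for C4-C9 at the transition state and a bond order of 0.15 for C5-C3. The existing bonds stand at a bond order of 1.33 for C4-N7, a bond order of 1.37 for C5-N7 and a bond order of 2.52 for C9-C3. Counted as progress, C4-C9 has made 17% of its change in bond order, and C5-C3 has made 14% of its change in bond order. The two forming bonds have made 15% of their change in bond order on average. The blind forecast that the transition state would be early holds: this is an early transition state. Over the whole route, along the path the bonds change in one stage, and along the path C4-C9 and C5-C3 change together. On charge, partner A has given up 0.16 e of charge at the transition state, and partner B has taken up 0.16 e of charge at the transition state.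

Energies come last. The setting, unless another is named: electronic energy with zero-point energy, ωB97M-V/def2-TZVP//B3LYP-D3(BJ)/def2-SVP, the gas phase, with a barrier measured from the complex of the two partners. Reshaping the partners has its price: the electronic distortion energy of partner A at B3LYP-D3(BJ)/def2-SVP in the gas phase, 3.1 kcal/mol, is smaller than that of partner B, 6.2 kcal/mol. Once reshaped, the two partners hold each other with an electronic interaction energy of -12.9 kcal/mol between the two distorted partners at the transition state at B3LYP-D3(BJ)/def2-SVP in the gas phase. The whole step comes to a -77.8 kcal/mol reaction energy between the minima at the two ends of the path, in electronic energy with zero-point energy at ωB97M-V/def2-TZVP//B3LYP-D3(BJ)/def2-SVP in the gas phase. And the climb to the saddle point? With the saddle point and the minima on both sides kept as optimised at B3LYP-D3(BJ)/def2-SVP, the barrier in electronic energy with zero-point energy above the complex of the two partners in the gas phase comes to 4.2 kcal/mol at B3LYP-D3(BJ)/def2-SVP, 3.6 kcal/mol at B3LYP-D3(BJ)/6-31G(d), 4.8 kcal/mol at M06-2X/6-311+G(d,p), 5.6 kcal/mol at ωB97X-D/6-311+G(d,p) and 4.7 kcal/mol at ωB97M-V/def2-TZVP. The blind forecast of 11.0 kcal/mol for the barrier in electronic energy with zero-point energy above the complex of the two partners at ωB97M-V/def2-TZVP//B3LYP-D3(BJ)/def2-SVP in the gas phase proved 6.3 kcal/mol too high.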